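Bonds to make and break in `CC(C)/[CH:9]=[S+:4]/[O-:7].CC/[CH:6]=[CH:2]\C>>CC[C@H:6]1[O:7][S:4][C@H:9](C(C)C)[C@H:2]1C`: C9-C2 and O7-C6 are the two that form, and no bond breaks outright as drawn. As drawn, from left to right, this step is a 1,3-dipolar cycloaddition of a sulfine (a thiocarbonyl oxide) to an alkene. This sulfine has two forms, and this step starts from the one with the larger group on carbon across from the oxygen; its barrier and reaction energy count from that form alone. Now the partners, for my own reference. In the sulfine, C9 carries one hydrogen and an isopropyl group and is double-bonded to S4, which has the formal plus charge; O7 sits on S4 and has the formal minus charge. In the alkene, C2 carries one hydrogen and a methyl group, C6 carries one hydrogen and an ethyl group, and the two groups are drawn cis. C9-S4 and C2-C6 each drop to a single bond. The product is a neutral saturated ring of five atoms with S4 and O7 as its neighbouring heteroatoms, and C6, C9 and C2 are stereocentres as drawn. The saddle point here is the exo one, taking the methyl group as reference, and its reacting atoms form a ring of five atoms. Every structure stays as optimised in the gas phase; a solvent model changes the energy alone; all barriers rest on electronic energies from B3LYP-D3(BJ)/def2-SVP; every barrier is taken from the separated molecules. For this step a barrier of 7.8 kcal/mol in the gas phase stands beside one of 9.0 kcal/mol in a conductor-like polarizable continuum model of toluene: the change of medium shifts the barrier by +1.2 kcal/mol. In the class as counted, 492 steps, the same change of medium shifts the barrier by +1.3 kcal/mol in the median, and by +0.7 kcal/mol to +1.9 kcal/mol in eight of ten; this step belongs to those counted and lies within that span. When a further step of the class is taken up, the estimate of the barrier in the conductor-like model of toluene is the value in the gas phase plus 1.3 kcal/mol, the margin being 0.6 kcal/mol (so far does the span reach from its median); the margin speaks of the shift alone and leaves open whether the continuum model is right. Carried out on this step, the rule gives 7.8 kcal/mol plus 1.3 kcal/mol, that is 9.1 kcal/mol, and the calculation in the conductor-like model of toluene has 9.0 kcal/mol, so that 0.1 kcal/mol lies between the two, inside the margin; with nothing added the gap would be 1.2 kcal/mol. Oxidised sulfur needs a larger basis than def2-SVP. This step's gas-phase barrier is better taken from ωB97M-V/def2-TZVP, which on the same geometries gives 18.7 kcal/mol.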